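Look first at the groups on the reacting atoms in `[H]/[N:4]=[C:1](/C)O.C[CH:9](C)[CH3:5]>>C[C:9](C)=[CH2:5].C[CH:1](O)[NH2:4]`: a methyl group and a hydroxyl group sit on C1, and two methyl groups sit on C9. Sorted by what happens to the bonds, this step stands with steps that start from two molecules, from a public data set, recomputed alike, in which likewise a carbon-hydrogen bond forms, a hydrogen-nitrogen bond forms, two carbon-hydrogen bonds break, a carbon-carbon single bond becomes a double bond and a carbon-nitrogen double bond becomes a single bond. In the steps of one class the same bonds change and the same ones share an atom; the members have at most 9 non-hydrogen atoms.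

What are the two molecules, then? `[H]/[N:4]=[C:1](/C)O` is an imidic acid, with a double bond from C1 to N4 and one hydrogen on N4. `C[CH:9](C)[CH3:5]` is isobutane: its central carbon C9 holds H9, and C5, one of the three methyl carbons around C9, holds H5 among its three hydrogens. Which bonds change? You can read that off by following the two hydrogens. H9-C9 breaks and C1-H9 forms, and H9 passes from C9 to C1. H5-C5 breaks and N4-H5 forms, and H5 passes from C5 to N4. Where do the reacting atoms stand at the saddle point? They form a ring of six atoms: C1, H9, C9, C5, H5 and N4. And what is new in the products? C9-C5 rises to a double bond in isobutene, `[CH2:5]=[C:9](C)C`, with C5 now a methylene end. C1-N4 drops to a single bond in the amino alcohol `C[CH:1]([NH2:4])O`, where C1 now bears a hydrogen and N4 bears two.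

Counted from the separated molecules: electronic energies, gas phase, geometries from B3LYP-D3(BJ)/def2-SVP throughout. Between M06-2X/def2-TZVP and ωB97M-V/def2-TZVP this step's barrier moves by +0.9 kcal/mol: from 59.0 kcal/mol to 59.9 kcal/mol. That move has a median of +1.1 kcal/mol in its class (54 steps computed alike) and runs from +0.3 kcal/mol to +1.8 kcal/mol in eight of ten: this step lies inside that span. What carries over to a next step computed alike is the barrier at M06-2X/def2-TZVP plus the class's median, with an allowance of 0.8 kcal/mol, as an estimate of the barrier at ωB97M-V/def2-TZVP: it held in eight of ten or more of these steps. Left as it stands, this step's 59.0 kcal/mol at M06-2X/def2-TZVP lies 0.9 kcal/mol from its barrier at ωB97M-V/def2-TZVP; the class's median added gives a sum of 60.1 kcal/mol, 0.2 kcal/mol away: within the allowance. This step is one of the 54 steps counted.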